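Bonds first, as we draw them on the board: `c1cccc2c1cc(C([N:6](C)C)(c1ccccc1)c1ccccc1)cc2.[CH3:7][Br:1]>>c1ccc2c(cc(C(c3ccccc3)([N+:6](C)([CH3:7])C)c3ccccc3)cc2)c1.[Br-:1]`. N6-C7 forms and C7-Br1 breaks. The step is a substitution of halide by a tertiary amine. Reading the left side, N6 carries two methyl groups and one further carbon, and that carbon bears two phenyl rings and a naphthyl group. C7 is the methyl carbon of the bromomethane, bonded to Br1. On the right side N6 has four carbons around it and a formal positive charge, and Br1 stands alone as bromide with a formal negative charge.

Now the questions we put up. How high is the saddle point of this step? Which kind of energy are we quoting when we answer? And from which zero do we count, now that two molecules meet? All the answers describe one saddle point. We fix our convention now: the scale is gas-phase electronic energy, from the isolated molecules, unless said otherwise. Structures and energies were obtained with the neural network potential OrbMol v2. We begin with the bare electronic energy, and there our step has a barrier that comes to 28.8 kcal/mol above the separated molecules, in electronic energy. The path started from one starting conformer.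

Next we go over to the free energy. The treatment after Grimme gives each vibration an entropy between that of a harmonic oscillator and that of a free rotor, the softer the vibration the closer to the rotor, while zero-point energy and enthalpy stay harmonic. The barrier from the separated molecules rises by 15.2 kcal/mol once free energy (Grimme's treatment of low modes, 1 atm and 298 K) replaces electronic energy. On the board we write a barrier that comes to 44.0 kcal/mol above the separate molecules, in free energy.

Now the other question: where do we count from? With two partners we have two candidates, the separated molecules and the pair that they form on the reactant side. Counting from the complex of both partners instead of the isolated molecules adds 6.3 kcal/mol to the electronic barrier. Written out, our step has a barrier that comes to 35.1 kcal/mol above the complex of the two partners, in electronic energy. Beside it we write, for the free energy, a barrier that comes to 38.2 kcal/mol above the complex of the two partners, in free energy. The potential mimics ωB97M-V/def2-TZVPD.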